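A ring of six atoms at the saddle point carries every bond change in this step: `C[CH:6]=[O:4].C[CH:2](C)[CH2:5][OH:3]>>C[CH:6]([OH:4])[CH:2](C)C.[O:3]=[CH2:5]`. Going round that ring, the atoms are C2, C5, O3, H3, O4 and C6. An aldehyde and an alcohol go in; a new alcohol and formaldehyde come out.

Reading the scheme the way I read any scheme, C2-C6 forms and H3-O4 forms. C2-C5 breaks and O3-H3 breaks. C5-O3 rises to a double bond, and C6-O4 drops to a single bond. So H3 passes from O3 to O4, and C2 with its two methyl groups passes from C5 to C6.

The saddle point and the minima on both sides were optimised at B3LYP-D3(BJ)/def2-SVP, and every other level here is a single point on those geometries. How high does this ring stand above the two starting molecules? How far does that figure differ between levels? And what lies between the two sides of the equation?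

Unless something else is named, an energy here is an electronic energy at B3LYP-D3(BJ)/def2-SVP in the gas phase, and a barrier is counted from the separated molecules. On the level of the geometries, the calculation finds a barrier in electronic energy above the separated molecules at B3LYP-D3(BJ)/def2-SVP in the gas phase that comes to 64.1 kcal/mol. The next level keeps the basis set and gives a barrier in electronic energy above the separated molecules at B3LYP/def2-SVP//B3LYP-D3(BJ)/def2-SVP in the gas phase that comes to 71.9 kcal/mol. The last level has another functional and another basis set, and with it the computed step shows a barrier in electronic energy above the separated molecules at ωB97M-V/def2-TZVP//B3LYP-D3(BJ)/def2-SVP in the gas phase that comes to 75.1 kcal/mol.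

Now the balance of the reaction itself. For the level of the geometries, the figure is a reaction energy of 6.0 kcal/mol in electronic energy between the separate, relaxed molecules of the two sides at B3LYP-D3(BJ)/def2-SVP in the gas phase. Beside it stand a reaction energy of 7.5 kcal/mol in electronic energy between the separate, relaxed molecules of the two sides at B3LYP/def2-SVP//B3LYP-D3(BJ)/def2-SVP in the gas phase and a reaction energy of 6.0 kcal/mol in electronic energy between the separate, relaxed molecules of the two sides at ωB97M-V/def2-TZVP//B3LYP-D3(BJ)/def2-SVP in the gas phase.

Back to the saddle point, then, and to the gap between levels for this one step, in the same order. Set against B3LYP-D3(BJ)/def2-SVP, B3LYP/def2-SVP//B3LYP-D3(BJ)/def2-SVP raises the barrier, counted from the separated molecules, by 7.7 kcal/mol, both in electronic energy in the gas phase. For the last of the three, set against B3LYP-D3(BJ)/def2-SVP, ωB97M-V/def2-TZVP//B3LYP-D3(BJ)/def2-SVP raises the barrier, counted from the separated molecules, by 11.0 kcal/mol, both in electronic energy in the gas phase.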